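`FC(F)(F)[C:9]#[N+:5][O-:7].CC(=O)C1=CC(=O)[CH:3]=[CH:4]C1=O`

The ring of atoms in which the bonds change has five members, C9, N5, O7, C4 and C3, and two molecules supply them in the reaction `FC(F)(F)[C:9]#[N+:5][O-:7].CC(=O)C1=CC(=O)[CH:3]=[CH:4]C1=O>>CC(=O)C1=CC(=O)[C@@H:3]2[C:9](C(F)(F)F)=[N:5][O:7][C@@H:4]2C1=O`. One molecule is a nitrile oxide: C9 carries a trifluoromethyl group and is triple-bonded to N5, which bears a formal positive charge, and N5 is singly bonded to O7, which bears a formal negative charge. The other molecule is a quinone, a six-membered carbon ring with two carbonyl groups opposite each other and two ring double bonds, one of which carries an acetyl group on one of its carbons. The remaining ring double bond, C3-C4, is the one that reacts; each of its carbons bears one hydrogen and stands next to a ring carbonyl carbon. The carbonyl carbon next to C4 is bonded to the ring carbon with the acetyl group. Two bonds form, C9-C3 and O7-C4. C3-C4 drops to a single bond, and C9-N5 drops from a triple to a double bond. The product carries a new five-membered ring that shares C3 and C4 with the six-membered ring; both of these atoms are now stereocentres, and N5 and O7 no longer carry formal charges.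

Of this reaction's class 35 reactions are computed by us and summarised on a card (the numbers of one class's reactions, counted together); each is, as drawn, a 1,3-dipolar cycloaddition of a nitrile oxide to an alkene; without exception they pair a nitrile oxide with a 2-substituted 1,4-benzoquinone; in all they have 14 to 18 non-hydrogen atoms. At ωB97M-V/def2-TZVP//B3LYP-D3(BJ)/def2-SVP in the gas phase, all energies are electronic; a barrier counts from the separated molecules. Eight of ten barriers of the card lie between 6.0 kcal/mol and 11.1 kcal/mol; the median is 8.8 kcal/mol. On its own members, one left out at a time, the card's estimate errs by 1.9 kcal/mol on the mean and stays within two kcal/mol for 57% of them. The other members' median gives this reaction 8.7 kcal/mol. 9.6 kcal/mol is the barrier from this reaction's own calculation. Against the card's middle eight tenths this barrier lies inside the span. The estimate missed by 0.9 kcal/mol, too low; that is smaller than the card's mean error of 1.9 kcal/mol. At the saddle point, for C9-C3 the card's middle eight tenths run from 2.09 Å to 2.20 Å, the card's estimate is 2.14 Å, the calculated length 2.16 Å; for O7-C4 the card's middle eight tenths run from 2.16 Å to 2.37 Å, the card's estimate is 2.26 Å, the calculated length 2.37 Å.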